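You start from the same two molecules on both paths, `C=[N+]([O-])c1ccccc1` and `C#Cc1ccncc1`, and what differs is which end of the triple bond meets which atom. Let's put labels on them. In `c1ccc([N+:6](=[CH2:5])[O-:4])cc1`, C5 is a methylene end doubly bonded to N6, and N6 also bears O4 and a phenyl ring, with a formal plus charge on N6 and a formal minus charge on O4. In `c1cc([C:3]#[CH:7])ccn1`, C7 and C3 share the triple bond, C7 keeps its hydrogen, and C3 bears the pyridine ring.

How many ways can you pair these ends? Two. On the substituted carbon at oxygen path, drawn as `c1ccc([N+:6](=[CH2:5])[O-:4])cc1.c1cc([C:3]#[CH:7])ccn1>>c1ccc([N:6]2[CH2:5][CH:7]=[C:3](c3ccncc3)[O:4]2)cc1`, C5-C7 forms and O4-C3 forms. On the substituted carbon at carbon path, drawn as `c1ccc([N+:6](=[CH2:5])[O-:4])cc1.c1cc([C:3]#[CH:7])ccn1>>c1ccc([N:6]2[CH2:5][C:3](c3ccncc3)=[CH:7][O:4]2)cc1`, C5-C3 forms and O4-C7 forms. You can see the difference in the products, `[CH:7]1=[C:3](c2ccncc2)[O:4][N:6](c2ccccc2)[CH2:5]1` and `[CH:7]1=[C:3](c2ccncc2)[CH2:5][N:6](c2ccccc2)[O:4]1`: each is a five-membered ring, and the pyridine ring stands on the ring carbon next to oxygen in one and on the ring carbon next to the methylene carbon in the other. On both paths, C5-N6 drops to a single bond and C3-C7 drops to a double bond.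

That leaves three open questions. How far has each new bond come at the transition state? How high is each barrier? And what, if anything, sets the two transition states apart?

Take the bonds now, and keep the scale in mind: bond orders are Wiberg bond orders in the IAO basis and charges are IAO charges, at B3LYP-D3(BJ)/def2-SVP. On each path the reacting atoms form a ring of five atoms at the transition state. In the calculation, C5-C7 has covered 35% of the way to its product bond order at the transition state of the substituted carbon at oxygen path, and O4-C3 has covered 19% of the way to its product bond order. Turn to the other pairing. Here, C5-C3 has covered 28% of the way to its product bond order at the transition state of the substituted carbon at carbon path, and O4-C7 has covered 32% of the way to its product bond order.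

How high are the barriers, then? You need the convention for that: unless the sentence names something else, read every energy as electronic energy at ωB97M-V/def2-TZVP on geometries from B3LYP-D3(BJ)/def2-SVP in the gas phase and every barrier as measured from the separated molecules. From that common zero, the calculation finds that the barrier in electronic energy above the separated molecules at ωB97M-V/def2-TZVP//B3LYP-D3(BJ)/def2-SVP in the gas phase on the substituted carbon at oxygen path, 8.6 kcal/mol, and that on the substituted carbon at carbon path, 9.4 kcal/mol, are about the same. Written as a gap, the barrier in electronic energy above the separated molecules at ωB97M-V/def2-TZVP//B3LYP-D3(BJ)/def2-SVP in the gas phase of the substituted carbon at carbon path and that of the substituted carbon at oxygen path lie 0.8 kcal/mol apart, which counts as about the same. The verdict is short: the substituted carbon at oxygen path and the substituted carbon at carbon path lie too close to name a winner.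

What can you still compare at the two transition states? Begin with the new bonds on each path. At the transition state of the substituted carbon at oxygen path, C5-C7 is further along than O4-C3. Meanwhile, O4-C7 and C5-C3 are about equally far along at the transition state of the substituted carbon at carbon path.

Where do these saddle points stand along the way? The transition state is early in both paths.

What about the charges? Look at the atoms of `[CH2:5]=[N+:6]([O-:4])c1ccccc1`. At the methylene end, the charge on C5 at the transition state of the substituted carbon at oxygen path, -0.19 e, and that at the transition state of the substituted carbon at carbon path, -0.18 e, are about the same. At the oxygen, the charge on O4 at the transition state of the substituted carbon at carbon path, -0.41 e, is more positive than that at the transition state of the substituted carbon at oxygen path, -0.44 e.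

And the ends of the former triple bond? The substituted carbon at oxygen path carries a charge of -0.23 e on C7 at the transition state of the substituted carbon at oxygen path and a charge of 0.01 e on C3. The substituted carbon at carbon path carries a charge of -0.09 e on C3 at the transition state of the substituted carbon at carbon path and a charge of -0.12 e on C7.

How do the two products compare? The reaction energy in electronic energy between the separate, relaxed molecules of the two sides at ωB97M-V/def2-TZVP//B3LYP-D3(BJ)/def2-SVP in the gas phase on the substituted carbon at oxygen path, -54.9 kcal/mol, and that on the substituted carbon at carbon path, -54.2 kcal/mol, are about the same.

One more pair of barriers remains for you to set beside the first. The barrier in electronic energy above the separated molecules at B3LYP-D3(BJ)/def2-SVP in the gas phase on the substituted carbon at carbon path, 4.7 kcal/mol, is higher than that on the substituted carbon at oxygen path, 2.7 kcal/mol.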